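The question is which bonds change in `C1CC[S:6]CC1.CCC[CH2:7][Br:9]>>CCC[CH2:7][S+:6]1CCCCC1.[Br-:9]`, how high the barrier is and where along the path the transition state lies.

S6 sits in a six-membered ring, with a ring methylene carbon on either side. C7 is a methylene end that carries Br9 and a propyl chain. On the right of the arrow S6 bears a formal positive charge and Br9 stands alone as the bromide anion. S6-C7 forms and C7-Br9 breaks. The step drawn here, read from left to right, is a bimolecular alkylation of a sulfide by an alkyl halide to a sulfonium salt.

From these structures the forecaster reasoned that no intermediate was possible. It reasoned that the primary carbon C7 could not sustain a free cation. The path should therefore run through a single transition state in one stage. The forecaster judged that the lone propyl chain on C7 and bromide as a good leaving group would allow a smooth barrier. The sulfur in its ring should also be a soft donor well matched to that carbon. The forecaster expected S6 to close in first, with S6-C7 shortening appreciably before C7-Br9 had stretched much. At the transition state the two bonds should be roughly equally advanced, and that would place the transition state centrally.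

What follows is electronic energy at B3LYP-D3(BJ)/ma-def2-SVP (with p functions on hydrogen) in a conductor-like polarizable continuum model of acetonitrile wherever nothing else is named, with each barrier counted from the complex of the two partners; the geometries were optimised in that medium too. The bond orders are of Wiberg's kind, in the IAO basis and the charges are IAO charges.

The bonds to watch on the climb are S6-C7 and C7-Br9: at 26% of the stretch of the path in which the bonds change the electronic energy at B3LYP-D3(BJ)/ma-def2-SVP (with p functions on hydrogen) in a conductor-like polarizable continuum model of acetonitrile is 11.8 kcal/mol above the complex of the two partners, with S6-C7 at 2.75 Å (bond order 0.15), C7-Br9 at 2.35 Å (0.69).

Where does the transition state lie? The transition state comes at 47% of the stretch of the path in which the bonds change. The blind forecast that the transition state would be central holds: judged by how far the bond changes have come at the transition state, 46% on average (under 40% early, over 60% late), the transition state is central; the per cent of the stretch says where it lies on the way, which is another measure.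

How high does it stand? The calculation gives a barrier in electronic energy above the complex of the two partners at ωB97M-V/def2-TZVP//B3LYP-D3(BJ)/ma-def2-SVP (with p functions on hydrogen) in a conductor-like polarizable continuum model of acetonitrile that comes to 20.2 kcal/mol. Beside that barrier stands a barrier in electronic energy above the complex of the two partners at B3LYP-D3(BJ)/ma-def2-SVP (with p functions on hydrogen) in a conductor-like polarizable continuum model of acetonitrile that comes to 14.5 kcal/mol. The blind forecast of 22.0 kcal/mol for the barrier in electronic energy above the complex of the two partners at B3LYP-D3(BJ)/ma-def2-SVP (with p functions on hydrogen) in a conductor-like polarizable continuum model of acetonitrile came out 7.5 kcal/mol too high.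

Do the two bonds change together or one after the other? The blind forecast that S6-C7 would change before C7-Br9 along the path has the numbers leaning against it: they put C7-Br9 ahead, though not by enough on every measure for a firm call. In the calculation, S6-C7 reaches half of its change at 56% of the stretch of the path in which the bonds change, while C7-Br9 reaches half of its change at 44% of that stretch. On the shape of the path, the blind forecast that the path would run in one stage holds: along the path the bonds change in one stage.

Next come S6-C7 and C7-Br9 once more: at 98% of the stretch of the path in which the bonds change the electronic energy at B3LYP-D3(BJ)/ma-def2-SVP (with p functions on hydrogen) in a conductor-like polarizable continuum model of acetonitrile is 0.1 kcal/mol below the complex of the two partners, with S6-C7 at 1.99 Å (bond order 0.88), C7-Br9 at 3.03 Å (0.05). The point at 98% of that stretch is not the path's end: its energy stands 11.0 kcal/mol above the minimum at the product end of the path. The step has a reaction energy in electronic energy between the minima at the two ends of the path at B3LYP-D3(BJ)/ma-def2-SVP (with p functions on hydrogen) in a conductor-like polarizable continuum model of acetonitrile that comes to -11.1 kcal/mol.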